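`CC(C)(C(F)(F)F)[C:2]#[CH:1].C1CO[BH:9]O1>>CC(C)(C(F)(F)F)/[CH:2]=[CH:1]/[B:9]1OCCO1`

`CC(C)(C1CC1)[C:2]#[CH:1].C1CO[BH:9]O1>>CC(C)(C1CC1)/[CH:2]=[CH:1]/[B:9]1OCCO1`

Taken from left to right as drawn, each of the two reactions is a hydroboration of an alkyne by a free monomeric borane, boron and hydrogen adding to one side over four centres.

The two reactions differ in one group: the trifluoromethyl member carries a trifluoromethyl group where the cyclopropyl member carries a cyclopropyl group. The left-hand side of each holds two molecules. One is a terminal alkyne whose triple bond joins C1, which bears a hydrogen, to C2. The other, identical in both members, is a five-membered ring of one boron, two oxygens and two carbons, with one hydrogen on the boron. That boron is B9, and that hydrogen is H9. The right-hand side of each holds one molecule, an alkene with the boron ring on C1. In both members the right-hand side has C1-B9 and C2-H9, which the left-hand side lacks, and B9-H9 is gone. C1-C2, a triple bond on the left-hand side, is a double bond on the right-hand side. The changed group stands on neither C1 nor C2: it is attached to the carbon bonded to C2, a carbon that also bears two methyl groups. It has this place on both sides, one carbon away from C2 and two from C1.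

Reactants and products keep their gas-phase structures, and the solvent model is applied to these in a single-point calculation; the four reaction energies are electronic energies, computed at B3LYP-D3(BJ)/def2-SVP; lower means more negative or less positive, and a lower member is named only where the two differ by more than 1.0 kcal/mol; one definition serves both members: right-hand side less left-hand side, taken between the separate, relaxed molecules of the two sides. The reaction energies in the gas phase are -54.5 kcal/mol (the trifluoromethyl member) and -51.8 kcal/mol (the cyclopropyl member); the difference comes to 2.7 kcal/mol, and the lower value belongs to the trifluoromethyl member. In a conductor-like polarizable continuum model of toluene the trifluoromethyl member shows a reaction energy of -53.4 kcal/mol, the cyclopropyl member one of -50.7 kcal/mol; the trifluoromethyl member's reaction energy is the lower of the two, by 2.7 kcal/mol. Subtracting the trifluoromethyl member's reaction energy from the cyclopropyl member's gives the energy of a formal exchange: the cyclopropyl member's reaction forwards, the trifluoromethyl member's backwards. The step from the gas phase to the conductor-like model of toluene changes the reaction energy of the trifluoromethyl member by +1.1 kcal/mol and that of the cyclopropyl member by +1.1 kcal/mol: the difference stays at +2.7 kcal/mol, the same to the tenth. For this class the count runs over 90 pairs, which draw on 68 reactions: the median sizes are 1.1 kcal/mol for the shift of a reaction energy and 0.2 kcal/mol for the change of a difference; in eight pairs out of ten the change stays at 0.3 kcal/mol or less; ranking is possible in the gas phase for 57 pairs: in the conductor-like model of toluene the ranking comes out the same in 56, opposite in none, too close to call in 1; this pair is one of the pairs counted for the class. Given a further pair from this class, estimate the difference in the conductor-like model of toluene by the one in the gas phase; eight times out of ten the two lie within 0.3 kcal/mol; the lower member stays the lower in 56 of 57 pairs that can be ranked; single reaction energies are shifted at least twice as much, 1.1 kcal/mol against 0.2 kcal/mol in the median; agreement between the two settings is counted; the accuracy of the continuum model is a separate matter. In this pair the difference is the same to the tenth at both settings, within the rule's 0.3 kcal/mol; in the gas phase as in the conductor-like model of toluene, the lower reaction energy belongs to the trifluoromethyl member.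

How often such an estimate holds was counted on some computed cases of the class; for further cases it may hold less often.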